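The bonds to be made in `CC[C:3]#[N+:4][CH2-:7].COB(OC)[C:9]#[CH:1]>>CC[C:3]1=[N:4][CH2:7][C:9](B(OC)OC)=[CH:1]1` are C3-C1 and C7-C9. The step drawn here, read from left to right, is a 1,3-dipolar cycloaddition of a nitrile ylide to an alkyne.

What does each partner bring to these bonds? The left-hand molecule is a chain of C3, N4 and C7. C3 is triply bonded to N4 and carries an ethyl group, N4 bears the formal positive charge, and C7 is a methylene end with the formal negative charge. The right-hand molecule is a terminal alkyne with C9 triply bonded to C1. C1 carries one hydrogen, and C9 carries a boron atom with two methoxy groups.

Which drawn bonds change order? C3-N4 drops from a triple to a double bond, and C1-C9 drops from a triple to a double bond.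

What is new in the product? It is a neutral five-membered ring of C3, N4, C7, C9 and C1. The ethyl group now stands on the imine carbon C3, C7 is a ring methylene, and the boron stands on the alkene carbon C9, whose partner C1 keeps its hydrogen.

Gas phase, electronic energies, barriers from the complex of the two partners; the geometries come from B3LYP-D3(BJ)/def2-SVP. This step's barrier is 5.6 kcal/mol at B3LYP/def2-SVP and 4.1 kcal/mol at B3LYP-D3(BJ)/def2-SVP: it moves by -1.5 kcal/mol. Eight of ten of the 42 steps of its class computed alike show a move between -2.8 kcal/mol and -0.5 kcal/mol, with a median of -1.7 kcal/mol: this step lies inside that span. The barrier at B3LYP-D3(BJ)/def2-SVP of a next step computed alike is estimated by its barrier at B3LYP/def2-SVP with the class's median added, give or take 1.2 kcal/mol: in the class itself that held for eight of ten or more of the steps. If nothing is added, this step's barrier at B3LYP/def2-SVP is 1.5 kcal/mol off the one at B3LYP-D3(BJ)/def2-SVP; the sum with the median, 3.9 kcal/mol, is 0.2 kcal/mol off, within the allowance. This step is one of the 42 steps counted.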